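Read off `CC(=O)N(C)[C:2]1=[CH:1][C@@H:9]([SiH3:8])[CH:3]=[CH:6]1>>CC(=O)N(C)[C:2]1=[CH:6][C@H:3]([SiH3:8])[CH:9]=[CH:1]1`, the silyl group Si8 stands on C9, and C9 also carries one hydrogen. C9 is the ring carbon with four single bonds. Its ring neighbours are C1 and C3, each with one hydrogen and a double bond to the next ring atom. C2 has no hydrogen: it carries the amide nitrogen, and that nitrogen bears a methyl group and an acetyl group. Both sides of the drawing hold one ring of five carbon atoms with two double bonds.

Where does the silyl group go? On the product side Si8 stands on C3, the ring neighbour of C9, and C9 keeps its hydrogen as its one substituent. The Si8-C9 bond breaks and the Si8-C3 bond forms in the same step, so the group passes between two bonded ring carbons.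

What happens to the double bonds? C3 gives up its double bond to take on Si8, and C9 takes up a double bond once Si8 has gone. C2-C1 drops to a single bond and C3-C6 drops to a single bond. C9-C1 rises to a double bond and C6-C2 rises to a double bond. C2, with its amide nitrogen, stands in a double bond on both sides, to C1 in the reactant and to C6 in the product.

What is the product, then? Its connectivity is that of the reactant: C3 stands to C6 and C2 as C9 stood to C1 and C2. The stereocentre is drawn the opposite way, so the two structures are mirror images.

How high is the barrier on the way from the reactant to its mirror image?

Each number in a solvent rests on single points at the gas-phase geometries, in electronic energy at B3LYP-D3(BJ)/def2-SVP, and is set against the gas phase; the barrier is counted from the minimum at the reactant end of the path; up to 0.5 kcal/mol counts as about the same.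

For the passage of Si8 from C9 to C3, the calculation finds a barrier of 14.7 kcal/mol in the gas phase.

Acetonitrile lowers the barrier by 0.7 kcal/mol in the conductor-like model and lowers it by 0.3 kcal/mol in SMD: the second counts as about the same as in the gas phase.

Toluene lowers the barrier by 0.4 kcal/mol in the conductor-like model and lowers it by 0.2 kcal/mol in SMD: both count as about the same as in the gas phase.

Between the two solvents in the conductor-like model the barrier differs by 0.3 kcal/mol, which counts as about the same.

By charge is meant the IAO charge.

The labelled atoms are the ring carbons C1, C2, C3, C6 and C9 and the silicon Si8, and at them Si8-C9 breaks, Si8-C3 forms, C2-C1 drops to a single bond, C3-C6 drops to a single bond, C9-C1 rises to a double bond and C6-C2 rises to a double bond.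

Signs aside, the labelled atoms bear about as much charge at the transition state as at the reactant end of the path.

Of every 100 steps computed alike whose labelled atoms bear about as much charge, signs aside, at the transition state, acetonitrile in the conductor-like model lowers the barrier in 48, leaves it about the same in 35 and raises it in 17: this step is one of the 48 with the lower barrier; in SMD acetonitrile leaves this step's barrier about the same.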